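`C[B:3](C)[O:8][C:5](C(F)F)=[CH2:9].[CH2:7]=[O:4]`

Two methyl groups sit on B3, a difluoromethyl group sits on C5, and C9 and C7 are both methylene ends in the step drawn as `C[B:3](C)[O:8][C:5](C(F)F)=[CH2:9].[CH2:7]=[O:4]>>C[B:3](C)[O:4][CH2:7][CH2:9][C:5](C(F)F)=[O:8]`. As drawn, from left to right, this step is an aldol addition of a boron enolate to an aldehyde over a ring of six in which boron passes from the enolate's oxygen to the aldehyde's. The left side holds two molecules. One, `[CH2:9]=[C:5]([O:8][B:3](C)C)C(F)F`, is a dimethylboron enolate: B3 is bonded to O8, O8 is bonded to C5, and C5 carries a double bond to C9. The other, `[CH2:7]=[O:4]`, is formaldehyde, in which C7 bears two hydrogens and a double bond to O4. The right side holds one molecule, `C[B:3](C)[O:4][CH2:7][CH2:9][C:5](=[O:8])C(F)F`, an open chain that runs from B3 through O4, C7, C9 and C5 to O8. In that chain C5 is a ketone carbon, with the difluoromethyl group on one side and C9 on the other. Two bonds are new on the product side: C9-C7 forms, and B3-O4 forms. One bond is gone: O8-B3 breaks. C5-O8 rises to a double bond. C9-C5 drops to a single bond, and O4-C7 drops to a single bond. Reaction energies are differences between the separate, relaxed molecules of the two sides; both levels are run on one set of geometries, from B3LYP-D3(BJ)/def2-SVP; electronic energies in the gas phase are used throughout. This step's reaction energy is -32.7 kcal/mol at B3LYP-D3(BJ)/def2-SVP and -28.9 kcal/mol at B3LYP-D3(BJ)/def2-TZVP; the shift is +3.8 kcal/mol. Over 54 counted steps of this class, the median shift is +4.9 kcal/mol and eight of ten fall between +3.9 kcal/mol and +5.6 kcal/mol; this step, one of those counted, lies under that span. With a further step of this class in hand, the estimate of the reaction energy at B3LYP-D3(BJ)/def2-TZVP is the value at B3LYP-D3(BJ)/def2-SVP plus 4.9 kcal/mol, give or take 1.0 kcal/mol (how far that span reaches from its median); such a margin covers the move from one level to the other and says nothing of the error left at the second. On this step: -32.7 kcal/mol plus 4.9 kcal/mol gives -27.8 kcal/mol; at B3LYP-D3(BJ)/def2-TZVP the calculation gives -28.9 kcal/mol; the difference, 1.1 kcal/mol, is outside the margin.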